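`C1CCC(/[CH:1]=[CH:9]\[CH2:7][O:3][C:2]#[N:4])C1>>C1CCC([C@@H:1]([N:4]=[C:2]=[O:3])[CH:9]=[CH2:7])C1`

`CCO/[CH:1]=[CH:9]\[CH2:7][O:3][C:2]#[N:4]>>CCO[C@@H:1]([CH:9]=[CH2:7])[N:4]=[C:2]=[O:3]`

Taken from left to right as drawn, the one reaction is a [3,3]-sigmatropic rearrangement of an allylic cyanate or thiocyanate to an isocyanate or isothiocyanate and so is the other.

The single change between the two structures is the group on C1: the cyclopentyl member carries a cyclopentyl ring there, bound through a ring carbon, and the ethoxy member carries an ethoxy group, bound through its oxygen. On the left-hand side of each reaction stands an allylic cyanate. Its C1 is double-bonded to C9, C9 is joined to the methylene carbon C7, and C7 holds the oxygen O3, which is bonded to C2, the carbon triple-bonded to N4. On the right-hand side stands an isocyanate, in which C2 lies between N4 and O3 and N4 is attached to C1. For both reactions, the bond N4-C1 is new on the right-hand side and the bond O3-C7 is gone. C9-C1 drops to a single bond, C7-C9 rises to a double bond, and C2-O3 rises to a double bond. The triple bond N4-C2 becomes a double bond. The changed group sits directly on C1, an atom whose bonds change, on both sides: on the left-hand side C1 is an alkene carbon, and on the right-hand side the group shares C1 with N4 and C9.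

What is compared throughout is the reaction energy at B3LYP-D3(BJ)/def2-SVP in the gas phase; either member's reaction energy is a difference between the reactant and the product, each at its lowest located minimum: right-hand side less left-hand side; which member has the lower, that is the more negative, reaction energy is said only for differences above 1.0 kcal/mol; the same structures, optimised at B3LYP-D3(BJ)/def2-SVP, are used for both kinds of energy, and the harmonic frequencies come from that level; in the free energies the temperature is 298.15 K and each molecule is an ideal gas at 1 atm.

The cyclopentyl member has a reaction energy of -30.2 kcal/mol in electronic energy, the ethoxy member one of -25.6 kcal/mol, so that the cyclopentyl member lies 4.6 kcal/mol lower.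

In free energy the cyclopentyl member shows a reaction energy of -28.6 kcal/mol, the ethoxy member one of -26.3 kcal/mol: the cyclopentyl member is lower in reaction energy by 2.3 kcal/mol.

Subtracting the cyclopentyl member's reaction energy from the ethoxy member's gives the energy of a formal exchange: the ethoxy member's reaction forwards, the cyclopentyl member's backwards.

As the kind of energy changes, the cyclopentyl member's reaction energy shifts by +1.6 kcal/mol, the ethoxy member's by -0.7 kcal/mol: the difference goes from +4.6 kcal/mol to +2.3 kcal/mol, a change of 2.3 kcal/mol.

In this class, where 205 pairs of 147 reactions are counted, one reaction energy shifts by 0.6 kcal/mol and a pair's difference by 0.7 kcal/mol (median sizes); in eight pairs out of ten the difference changes by 1.3 kcal/mol at most; of 151 pairs with a lower member in electronic energy, that member is still the lower in free energy in 121, the other one in none, and the call is too close in 30; this pair was itself counted.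

If a further pair from the class is to be judged, no correction is applied: the difference in electronic energy is taken over in free energy, and eight times out of ten that misses by 1.3 kcal/mol or less; the lower member stays the lower in 121 of 151 pairs that can be ranked; in this class one reaction energy alone shifts no more than a difference changes: 0.6 kcal/mol against 0.7 kcal/mol in the median; the accuracy of the harmonic treatment is not what these counts test.

The rule, applied to this pair, misses by 2.3 kcal/mol, outside the 1.3 kcal/mol allowed; in electronic energy as in free energy, the lower reaction energy belongs to the cyclopentyl member.

How often such an estimate holds was counted on some computed cases of the class; for further cases it may hold less often.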